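On the reactant side stand two molecules: a ketene that carries a methylthio group on its outer carbon, and a five-membered cyclic enol ether with one ring double bond next to the oxygen. The whole reaction, with labels, is `CS[CH:4]=[C:7]=O.C1C[CH:6]=[CH:1]O1>>CS[C@@H:4]1[C:7](=O)[C@H:1]2OCC[C@@H:6]12`. Two bonds form, C4-C6 and C7-C1, and they close a four-membered ring, a cyclobutanone joined to the oxygen ring. For the ketene and the enol ether, the reactant end of the path is one complex in which the two partners lie side by side.

The IAO charges on the labelled atoms, at B3LYP-D3(BJ)/def2-SVP, in e, each at the reactant end of the path, at the transition state and at the product end: C4 -0.48, -0.38, -0.27; C7 0.44, 0.29, 0.36; C1 0.05, 0.07, 0.03; C6 -0.23, -0.11, -0.13. C7 is the central carbon of the ketene, the one that bears the carbonyl oxygen, and among the labelled atoms C7 has become more negative by 0.15 e on the way to the transition state, more than any other. C6 is the carbon of the ring double bond that sits away from the oxygen, next to a methylene group; C4 is the ketene carbon that holds the methylthio group. For these atoms, the two largest shifts toward positive charge among the labelled atoms on the way to the transition state are C6's and C4's: 0.12 e and 0.10 e.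

Once more in the order reactant end of the path, transition state, product end, the bonds that change have these Wiberg orders (IAO basis, at B3LYP-D3(BJ)/def2-SVP): C4-C6 0.00, 0.19, 0.96; C7-C1 0.00, 0.58, 0.90; C4-C7 1.68, 1.37, 0.93; C1-C6 1.82, 1.24, 0.95. C7-C1 joins the carbonyl carbon of the ketene to the alkene carbon attached to the ring oxygen, while C4-C6 joins the sulfur-bearing carbon to the other alkene carbon. In the computed path, among the bonds that form or break the one furthest along at the transition state is C7-C1, which forms, at 64% of its change in bond order; the one least far along is C4-C6, which forms, at 20%. The synchronicity at the transition state is 0.47: it is counted only over the bonds that form or break (C4-C6 and C7-C1), not over those that only change their order, and 1 would mean that all of them have gone through the same share of their change in bond order. Reactant end of the path, transition state, product end: in that order, the sum of the Wiberg orders of the changing bonds that end at one atom: C7 (C7-C1 and C4-C7): 1.68, 1.95, 1.83, the transition state's the highest of the three; C6 (C4-C6 and C1-C6): 1.82, 1.43, 1.91, the transition state's the lowest of the three; C4 (C4-C6 and C4-C7): 1.68, 1.56, 1.89, the transition state's the lowest of the three. For the closure of the cyclobutanone ring the calculation gives a 25.9 kcal/mol barrier in electronic energy above the separated molecules at ωB97M-V/def2-TZVP//B3LYP-D3(BJ)/def2-SVP in the gas phase.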